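Which bonds have to be made and broken in `O=[C:3]=[CH2:8].CC[C:9]#[C:5]N(C)C(C)=O>>CC[C:9]1=[C:5](N(C)C(C)=O)[C:3](=O)[CH2:8]1`, and what stands on each side of this step?

C8-C9 and C3-C5 form as new bonds, C8-C3 drops to a single bond, and C5-C9 drops to a double bond. The step drawn here, read from left to right, is a [2+2] cycloaddition of a ketene with an alkyne to a cyclobutenone. Two molecules stand on the left. The ketene `[CH2:8]=[C:3]=O` is a chain of three heavy atoms: an oxygen doubly bonded to C3, and C3 doubly bonded to the methylene carbon C8. The alkyne `CC[C:9]#[C:5]N(C)C(C)=O` has its triple bond between C5 and C9. An ethyl group sits on C9, and on C5 sits a nitrogen that also bears a methyl group and an acetyl group. One molecule stands on the right, the cyclobutenone `CC[C:9]1=[C:5](N(C)C(C)=O)[C:3](=O)[CH2:8]1`. The new bond C8-C9 links the methylene carbon to the alkyne carbon with the ethyl group, and the new bond C3-C5 links the carbonyl carbon to the alkyne carbon with the nitrogen. The ring of the product has four atoms, in the order C3, C5, C9, C8. Inside that ring, C3 is a carbonyl carbon and C8 is a methylene carbon with two hydrogens.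

Electronic energies in the gas phase are used throughout; the geometries come from B3LYP-D3(BJ)/def2-SVP and stay the same at both levels; reaction energies are differences between the separate, relaxed molecules of the two sides. This step's reaction energy is -46.5 kcal/mol at B3LYP-D3(BJ)/def2-SVP and -43.5 kcal/mol at ωB97M-V/def2-TZVP, a shift of +3.0 kcal/mol. Among the 76 steps counted for this class, the shift has a median of +2.2 kcal/mol, eight of ten from +0.3 kcal/mol to +3.5 kcal/mol; this step, one of those counted, lies inside that span. Given a further step of the class, its reaction energy at B3LYP-D3(BJ)/def2-SVP plus 2.2 kcal/mol stands for the one at ωB97M-V/def2-TZVP, allowing 1.9 kcal/mol, as far as that span reaches from the median; the margin is on the shift between the two levels alone, not on how accurate either level is. Worked on this step, -46.5 kcal/mol plus 2.2 kcal/mol makes -44.3 kcal/mol, against -43.5 kcal/mol at ωB97M-V/def2-TZVP, 0.8 kcal/mol away, inside the margin.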